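Start with what stands on the reacting atoms. In `COCC[S:2]C` the sulfur S2 carries a methyl group and a methoxyethyl chain, and in `N#C[CH2:9][Br:5]` the carbon C9 carries two hydrogens, a cyano group and the bromine Br5. Both partners are neutral as drawn. The whole change is drawn as `COCC[S:2]C.N#C[CH2:9][Br:5]>>COCC[S@@+:2](C)[CH2:9]C#N.[Br-:5]`. The right side holds a cation with a formal positive charge on S2, beside a bromide anion. The bond S2-C9 forms and C9-Br5 breaks. The step drawn here, read from left to right, is a bimolecular alkylation of a sulfide by an alkyl halide to a sulfonium salt.

What might this cost, judged from the drawing alone? The forecaster reasoned that the cyano group on C9 should stabilise the transition state. The forecaster judged bromide a good leaving group that should pair well with a soft sulfur nucleophile. From these features one would expect a moderate barrier, well below that of an unactivated alkyl bromide.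

And what of the balance between the two sides? The forecaster reasoned that the continuum should matter a great deal where two neutral partners give two ions. The forecaster thought the sulfonium product less strongly bound than an ammonium would be. The cyano group was thought to destabilise the cation slightly by pulling density from the charged centre. The forecaster expected a reaction energy modestly downhill once the ions were solvated.

Before any height can be trusted, one has to ask what is being counted: what follows is electronic energy at ωB97M-V/def2-TZVP on geometries from B3LYP-D3(BJ)/ma-def2-SVP (with p functions on hydrogen) in a conductor-like polarizable continuum model of acetonitrile wherever nothing else is named, with each barrier counted from the separated molecules; the geometries were optimised in that medium too. Two questions must now be kept apart: where the saddle point lies, and which kind of energy measures it. On the first, the step faces a barrier in electronic energy above the separated molecules at ωB97M-V/def2-TZVP//B3LYP-D3(BJ)/ma-def2-SVP (with p functions on hydrogen) in a conductor-like polarizable continuum model of acetonitrile that comes to 18.1 kcal/mol. The blind forecast of 16.0 kcal/mol for the barrier in electronic energy above the separated molecules at ωB97M-V/def2-TZVP//B3LYP-D3(BJ)/ma-def2-SVP (with p functions on hydrogen) in a conductor-like polarizable continuum model of acetonitrile was 2.1 kcal/mol too low.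

Now the second question. Zero-point energy is the vibrational energy that a molecule keeps even in its lowest state, and a bare electronic energy leaves it out. What does that term do at the saddle point? Going from electronic energy to electronic energy with zero-point energy at B3LYP-D3(BJ)/ma-def2-SVP (with p functions on hydrogen) in a conductor-like polarizable continuum model of acetonitrile moves the barrier, counted from the separated molecules, by 0.2 kcal/mol, which counts as about the same. Enthalpy is the next kind to check, and it brings a barrier in enthalpy above the separated molecules at ωB97M-V/def2-TZVP//B3LYP-D3(BJ)/ma-def2-SVP (with p functions on hydrogen) in a conductor-like polarizable continuum model of acetonitrile that comes to 18.6 kcal/mol. Free energy comes next, with a barrier in free energy (harmonic, 1 atm) above the separated molecules at ωB97M-V/def2-TZVP//B3LYP-D3(BJ)/ma-def2-SVP (with p functions on hydrogen) in a conductor-like polarizable continuum model of acetonitrile that comes to 29.1 kcal/mol. How large is that step between kinds? Going from electronic energy to free energy (harmonic, 1 atm) at B3LYP-D3(BJ)/ma-def2-SVP (with p functions on hydrogen) in a conductor-like polarizable continuum model of acetonitrile raises the barrier, counted from the separated molecules, by 11.0 kcal/mol. How much hangs on the treatment of the low modes? The calculation answers with a barrier in free energy (low modes after Grimme, 1 atm) above the separated molecules at ωB97M-V/def2-TZVP//B3LYP-D3(BJ)/ma-def2-SVP (with p functions on hydrogen) in a conductor-like polarizable continuum model of acetonitrile that comes to 30.6 kcal/mol. And the standard state? Changing it gives a barrier in free energy (harmonic, 1 M) above the separated molecules at ωB97M-V/def2-TZVP//B3LYP-D3(BJ)/ma-def2-SVP (with p functions on hydrogen) in a conductor-like polarizable continuum model of acetonitrile that comes to 27.2 kcal/mol. The Grimme treatment at that state gives a barrier in free energy (low modes after Grimme, 1 M) above the separated molecules at ωB97M-V/def2-TZVP//B3LYP-D3(BJ)/ma-def2-SVP (with p functions on hydrogen) in a conductor-like polarizable continuum model of acetonitrile that comes to 28.7 kcal/mol.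

Where does the step lead? The path closes with a -8.7 kcal/mol reaction energy in electronic energy between the minima at the two ends of the path at B3LYP-D3(BJ)/ma-def2-SVP (with p functions on hydrogen) in a conductor-like polarizable continuum model of acetonitrile. The same ends show a -8.4 kcal/mol reaction energy in electronic energy between the minima at the two ends of the path at ωB97M-V/def2-TZVP//B3LYP-D3(BJ)/ma-def2-SVP (with p functions on hydrogen) in a conductor-like polarizable continuum model of acetonitrile. The separated species show a -4.2 kcal/mol reaction energy in electronic energy between the separate, relaxed molecules of the two sides at ωB97M-V/def2-TZVP//B3LYP-D3(BJ)/ma-def2-SVP (with p functions on hydrogen) in a conductor-like polarizable continuum model of acetonitrile. The blind forecast of -4.0 kcal/mol for the reaction energy in electronic energy between the separate, relaxed molecules of the two sides at ωB97M-V/def2-TZVP//B3LYP-D3(BJ)/ma-def2-SVP (with p functions on hydrogen) in a conductor-like polarizable continuum model of acetonitrile was 0.2 kcal/mol too high, which counts as a hit.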